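Which bonds change in `O=[c:1]1[o:8][c:4](-c2cccc(-c3ccccn3)c2)[n:5][s:2]1>>O=[C:1]=[O:8].c1ccc(-c2cccc([C:4]#[N+:5][S-:2])c2)nc1`, and where on its path does the saddle point lie?

Two bonds break: C4-O8 and S2-C1. No bond forms between atoms that were apart. Two other bonds stay in place and change their order: C1-O8 rises to a double bond, and C4-N5 rises to a triple bond.

As drawn, from left to right, this step is a loss of carbon dioxide from a 1,3,4-oxathiazol-2-one to a nitrile sulfide.

Now take the reactant atom by atom. `O=[c:1]1[o:8][c:4](-c2cccc(-c3ccccn3)c2)[n:5][s:2]1` holds a ring of five atoms: C1, O8, C4, N5 and S2 in that order, with S2 closing back on to C1. C1 is a carbonyl carbon: it carries an oxygen outside the ring and sits between O8 and S2. C4 sits between O8 and N5 and carries the aryl group. That group is a benzene ring joined to C4 by a carbon-carbon single bond. At the meta position of the benzene ring stands a pyridine ring, attached through the carbon next to the pyridine nitrogen. O8, N5 and S2 carry no substituent, and the reactant is drawn without formal charges.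

Cut C4-O8 and S2-C1 and the ring opens at two places, leaving two fragments. One holds C1, O8 and the carbonyl oxygen. The other holds C4, N5, S2 and the aryl group.

The first fragment is `O=[C:1]=[O:8]`, carbon dioxide, with C1 in the centre and a double bond to each oxygen. The second is `c1ccc(-c2cccc([C:4]#[N+:5][S-:2])c2)nc1`, the nitrile sulfide: a chain of C4, N5 and S2, with the aryl group on C4. It is drawn with a positive formal charge on N5 and a negative formal charge on S2. The nitrogen-sulfur bond is there on both sides of the equation, drawn single each time. The aryl group stays on C4, and its benzene and pyridine rings are the same on both sides.

The path followed from the saddle point runs down to the reactant at one end and to these two molecules at the other.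

Energies are electronic, at B3LYP-D3(BJ)/def2-SVP in the gas phase, counted from the minimum at the reactant end of the path; how far a bond has come means the share made of its change in Wiberg bond order between the path's two ends. 33.3 kcal/mol is the barrier, +8.2 kcal/mol the reaction energy. The saddle point has C4-O8 at 2.05 Å (bond order 0.27) and S2-C1 at 2.19 Å (bond order 0.53). At the saddle point the two breaking bonds have come 62% of their way on the mean; its class, 144 steps computed alike, has a median of 62%, with eight of ten from 61% to 62%: this step lies at the upper edge of that span, within a point of its end. Cut in two at their median reaction energy, +8.4 kcal/mol, these steps stand so: the less uphill half has its saddle points at a median of 62%, the other half at 62%: within a point of each other: in this class the two halves do not part; this step is of the less uphill half. The 116 classes computed alike, cut in three by their median reaction energies: in the most downhill third (-107.7 kcal/mol to -31.9 kcal/mol) the classes' saddle points lie at a median of 27%, in the middle third at 40%, in the third at the uphill end (-6.0 kcal/mol to +37.8 kcal/mol) at 51%; this step's class, at +8.4 kcal/mol, is of the last third; for related steps textbooks know this direction, the more downhill the earlier the saddle point, as the Hammond postulate. Over the steps of this step's class the bond in C4-O8's place is the further along at the saddle point in 100 of every 100, the one in S2-C1's place in 0; in 0 the two are level or no call can be made; in this step C4-O8 is the further along. Within one point of the median of this step's class: there lie eight of ten or more of its steps, and so much a next step of the class has to allow for. B3LYP-D3(BJ)/def2-SVP puts this step's barrier too low: on the same geometries ωB97M-V/def2-TZVP gives 40.7 kcal/mol. ωB97M-V/def2-TZVP also gives this step a reaction energy of +16.9 kcal/mol, though it may overshoot there. At ωB97M-V/def2-TZVP the median reaction energy for this step's class would be about +17 kcal/mol in place of +8.4 kcal/mol.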